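`CC/[CH:5]=[N+:7](\C)[CH2-:1].CO/[CH:4]=[CH:3]/C`

Five atoms make up the ring in which the bonds change: C1, N7 and C5 from one molecule, C3 and C4 from the other. The reaction as drawn is `CC/[CH:5]=[N+:7](\C)[CH2-:1].CO/[CH:4]=[CH:3]/C>>CC[C@H:5]1[N:7](C)[CH2:1][C@H:3](C)[C@H:4]1OC`. The step drawn here, read from left to right, is a 1,3-dipolar cycloaddition of an azomethine ylide to an alkene.

One molecule, `CC/[CH:5]=[N+:7](\C)[CH2-:1]`, is a chain of three atoms. C1 is a methylene end with a formal negative charge, N7 carries a formal positive charge and a methyl group, and C5 carries an ethyl group and is drawn double-bonded to N7. The other molecule, `CO/[CH:4]=[CH:3]/C`, has a double bond between C4 and C3; C4 carries the methoxy group and C3 a methyl group.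

In the product, `CC[C@@H:5]1[C@H:4](OC)[C@@H:3](C)[CH2:1][N:7]1C`, the formal charges are gone and a ring of five atoms stands: N7, C1, C3, C4 and C5. Two bonds form, C5-C4 and C1-C3. C5-N7 drops to a single bond, and C4-C3 drops to a single bond. The ethyl group stays on C5, the methoxy group on C4 and the methyl group on C3. The ring at the transition state is exo, with the methyl group on C3 as the reference group.

The path is read here through the four carbon atoms of the new bonds. What follows is electronic energy at B3LYP-D3(BJ)/def2-SVP in the gas phase, with each barrier counted from the complex of the two partners, wherever nothing else is named. The bond orders are of Wiberg's kind, in the IAO basis and the charges are IAO charges. The atoms to look at are C5 and C4, and C1 and C3. 25% into the stretch of the path in which the bonds change, the electronic energy at B3LYP-D3(BJ)/def2-SVP in the gas phase stands at 3.1 kcal/mol above the complex of the two partners; C5-C4 is 2.59 Å long (bond order 0.15), C1-C3 is 2.64 Å long (0.15).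

How high is the barrier on this path? The computed saddle point carries a barrier of 3.7 kcal/mol at B3LYP-D3(BJ)/def2-SVP in the gas phase, in electronic energy, above the complex of the two partners. Beside it stands a barrier of 5.0 kcal/mol at ωB97M-V/def2-TZVP//B3LYP-D3(BJ)/def2-SVP in the gas phase, in electronic energy, above the complex of the two partners.

Where on the way does the transition state lie? 36% of the stretch of the path in which the bonds change lies before the transition state. Judged by how far the bond changes have come at the transition state, 23% on average (under 40% early, over 60% late), the transition state is early; the per cent of the stretch says where it lies on the way, which is another measure.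

Which of the two new bonds has come further at that point? C1-C3 and C5-C4 are about equally far along at the transition state.

Do C5-C4 and C1-C3 change one after the other, or at once? Along the path C1-C3 and C5-C4 change together. Along the path the bonds change in one stage.

Beyond the transition state, the atoms to look at are again C5 and C4, and C1 and C3. 49% into the stretch of the path in which the bonds change, the electronic energy at B3LYP-D3(BJ)/def2-SVP in the gas phase stands at 1.9 kcal/mol above the complex of the two partners; C5-C4 is 2.29 Å long (bond order 0.39), C1-C3 is 2.34 Å long (0.40). At 49% of that stretch the path is not yet at its end: the energy there lies 61.5 kcal/mol above the minimum at the product end of the path. The calculation gives a reaction energy of -59.6 kcal/mol at B3LYP-D3(BJ)/def2-SVP in the gas phase, in electronic energy, between the minima at the two ends of the path. For steps much like this one the more reliable ωB97M-V/def2-TZVP puts the reaction energy about 7 kcal/mol lower than B3LYP-D3(BJ)/def2-SVP does, which would make it about -67 kcal/mol for this step.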